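Two bonds have to be made in `C[c:3]1[n:11][n:5][cH:1][n:4][n:9]1.CO/[CH:8]=[CH:2]/C=O>>CO[C@H:8]1[C@@:3]2(C)[N:11]=[N:5][C@H:1]([N:4]=[N:9]2)[C@@H:2]1C=O`: C3-C8 and C1-C2, and none has to be broken outright. As drawn, from left to right, this step is a Diels-Alder reaction of an azine with an alkene.

In the ring of `C[c:3]1[n:11][n:5][cH:1][n:4][n:9]1`, C3 carries the methyl group and C1 its hydrogen, and these two carbons sit opposite each other, with N11 and N5 on one side and N9 and N4 on the other. In `CO/[CH:8]=[CH:2]/C=O`, C8 carries the methoxy group, C2 carries the aldehyde group, and the two carbons share the double bond. C8-C2 drops to a single bond. Inside the ring, C3-N9, C3-N11, N4-C1 and N5-C1 each drop to a single bond, while N9-N4 and N11-N5 each rise to a double bond. C3 and C1 end up with four single bonds each, and all the atoms of both partners stay in `CO[C@@H]1[C@@H](C=O)[C@H]2N=N[C@]1(C)N=N2`.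

For anyone planning this, the questions are plain. How high is the climb to the saddle point? Where does the count of that climb start? How much does the number depend on the method used to get it, and on the surroundings? And where does the step end up in energy?

The level here is ωB97M-V/def2-TZVP//B3LYP-D3(BJ)/def2-SVP in the gas phase and the kind of energy electronic energy, save where another is named; a barrier is measured from the separated molecules. On that footing the step has a barrier of 20.4 kcal/mol in electronic energy above the separated molecules at ωB97M-V/def2-TZVP//B3LYP-D3(BJ)/def2-SVP in the gas phase.

The two molecules can also be taken as already sitting together, at the minimum on the reactant end of the path. Starting there, the calculation finds a barrier of 27.1 kcal/mol in electronic energy above the complex of the two partners at ωB97M-V/def2-TZVP//B3LYP-D3(BJ)/def2-SVP in the gas phase. How far apart do the two starting points lie? Counted from the complex of the two partners the barrier in electronic energy at B3LYP-D3(BJ)/def2-SVP in the gas phase is 9.5 kcal/mol higher than counted from the separated molecules. One caution: in a basis of this size each partner borrows the other's basis functions once the two are close, which lowers the complex and the transition state by a few kcal/mol against the separated molecules (basis-set superposition).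

Now leave the structures as they are and change the method of getting the energy. Level after level on the same structures (the saddle point and the minima on both sides, from B3LYP-D3(BJ)/def2-SVP), the barrier in electronic energy above the separated molecules in the gas phase reads 15.8 kcal/mol at B3LYP-D3(BJ)/def2-SVP, 20.6 kcal/mol at B3LYP-D3(BJ)/def2-TZVP, 18.3 kcal/mol at ωB97X-D/def2-SVP and 20.4 kcal/mol at ωB97M-V/def2-TZVP. Each change can also be read on its own. Set against B3LYP-D3(BJ)/def2-SVP, B3LYP-D3(BJ)/def2-TZVP//B3LYP-D3(BJ)/def2-SVP raises the barrier, counted from the separated molecules, by 4.8 kcal/mol, both in electronic energy in the gas phase. Likewise, set against B3LYP-D3(BJ)/def2-SVP, ωB97X-D/def2-SVP//B3LYP-D3(BJ)/def2-SVP raises the barrier, counted from the separated molecules, by 2.5 kcal/mol, both in electronic energy in the gas phase.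

What does a continuum solvent do to the climb? The barrier, counted from the separated molecules, rises by 1.4 kcal/mol on the way from the gas phase into a conductor-like polarizable continuum model of acetonitrile, at B3LYP-D3(BJ)/def2-SVP, in electronic energy. With the second model of that solvent, the barrier, counted from the separated molecules, rises by 2.2 kcal/mol on the way from the gas phase into the SMD (solvation model based on density) continuum model of acetonitrile, at B3LYP-D3(BJ)/def2-SVP, in electronic energy. Turning to the other solvent, the barrier, counted from the separated molecules, moves by 0.8 kcal/mol, which counts as about the same, on the way from the gas phase into a conductor-like polarizable continuum model of toluene, at B3LYP-D3(BJ)/def2-SVP, in electronic energy. Its second model completes the set: the barrier, counted from the separated molecules, rises by 3.3 kcal/mol on the way from the gas phase into the SMD (solvation model based on density) continuum model of toluene, at B3LYP-D3(BJ)/def2-SVP, in electronic energy.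

Where does the step lead? The path shows a 2.8 kcal/mol reaction energy in electronic energy between the minima at the two ends of the path at B3LYP-D3(BJ)/def2-SVP in the gas phase. The step has a -4.2 kcal/mol reaction energy in electronic energy between the minima at the two ends of the path at ωB97M-V/def2-TZVP//B3LYP-D3(BJ)/def2-SVP in the gas phase.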